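`CC/[N:5]=[C:9](\C)[O:8][C:6](=O)C(OC)OC`

You need one new bond and one broken bond here: N5-C6 has to be made and O8-C6 has to be broken. Look at the reaction as drawn: `CC/[N:5]=[C:9](\C)[O:8][C:6](=O)C(OC)OC>>CC[N:5]([C:9](C)=[O:8])[C:6](=O)C(OC)OC`. The step drawn here, read from left to right, is a Mumm rearrangement. What is the starting molecule? It is an open-chain isoimide. N5 carries the ethyl group and is double-bonded to C9. C9 carries a methyl group and O8. O8 links C9 to C6, and C6 is a carbonyl carbon that bears the dimethoxymethyl group. Which atom is C6 bonded to in the product? To N5: N5-C6 forms and O8-C6 breaks. At the same carbon, C9, the bonds to its two heteroatoms change as well: C9-O8 rises to a double bond, and C9-N5 drops to a single bond. What do you have at the end? An imide: N5 now bears three carbons, those of the ethyl group, C9 and C6, and O8 is the carbonyl oxygen of C9. In this class one molecule passes through the saddle point; level, geometries and harmonic frequencies: B3LYP-D3(BJ)/def2-SVP, gas phase; both barriers count from the reactant at its lowest located minimum. The zero-point energy is the vibrational energy left at absolute zero; the saddle point's share less the starting point's is added to the electronic barrier. The correction of -0.7 kcal/mol carries this step's electronic barrier, 14.0 kcal/mol, to the barrier with zero-point energy, 13.3 kcal/mol. In the 155 steps counted for this class the median correction is -0.8 kcal/mol, four in five from -1.1 kcal/mol to -0.6 kcal/mol; this step's correction lies inside that range. For a further step of the class: its electronic barrier less 0.8 kcal/mol, margin 0.3 kcal/mol: enough in at least four of five counted steps. 14.0 kcal/mol less 0.8 kcal/mol leaves 13.2 kcal/mol; computed: 13.3 kcal/mol; the gap, 0.1 kcal/mol, lies inside the margin.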